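The step `COc1cccc(/[CH:3]=[N+:1](/C)[O-:4])c1.C[C:2]#[CH:8]>>COc1cccc([C@H:3]2[N:1](C)[O:4][C:2](C)=[CH:8]2)c1` makes two new bonds, C3-C8 and O4-C2. C3-N1 drops to a single bond, and C8-C2 drops from a triple to a double bond. The drawing shows no bond breaking outright. The product carries a five-membered ring made of C3, N1, O4, C2 and C8, with a methyl group on C2 and the methoxyphenyl group on C3. The step drawn here, read from left to right, is a 1,3-dipolar cycloaddition of a nitrone to an alkyne. How high is the barrier of this step, what becomes of that number when the kind of energy changes, and from which starting point is it counted? What follows is electronic energy at ωB97M-V/def2-TZVP on geometries from B3LYP-D3(BJ)/def2-SVP in the gas phase, with each barrier counted from the separated molecules, wherever nothing else is named. On that convention the step has a barrier of 15.9 kcal/mol at ωB97M-V/def2-TZVP//B3LYP-D3(BJ)/def2-SVP in the gas phase, in electronic energy, above the separated molecules. Zero-point energy is the next term, and the step then shows a barrier of 16.8 kcal/mol at ωB97M-V/def2-TZVP//B3LYP-D3(BJ)/def2-SVP in the gas phase, in electronic energy with zero-point energy, above the separated molecules. Enthalpy gives a barrier of 16.2 kcal/mol at ωB97M-V/def2-TZVP//B3LYP-D3(BJ)/def2-SVP in the gas phase, in enthalpy, above the separated molecules. The calculation then turns to free energy, with a barrier of 28.3 kcal/mol at ωB97M-V/def2-TZVP//B3LYP-D3(BJ)/def2-SVP in the gas phase, in free energy (harmonic, 1 atm), above the separated molecules. The barrier, counted from the separated molecules, rises by 12.4 kcal/mol when free energy (harmonic, 1 atm) takes the place of electronic energy at B3LYP-D3(BJ)/def2-SVP in the gas phase. The treatment of low modes after Grimme gives each vibration an entropy between that of a harmonic oscillator and that of a free rotor, nearer the rotor the softer the vibration, while zero-point energy and enthalpy stay harmonic. With that treatment the step has a barrier of 28.8 kcal/mol at ωB97M-V/def2-TZVP//B3LYP-D3(BJ)/def2-SVP in the gas phase, in free energy (low modes after Grimme, 1 atm), above the separated molecules. The standard state is the remaining choice: the harmonic treatment comes to a barrier of 26.4 kcal/mol at ωB97M-V/def2-TZVP//B3LYP-D3(BJ)/def2-SVP in the gas phase, in free energy (harmonic, 1 M), above the separated molecules, and the treatment after Grimme to a barrier of 26.9 kcal/mol at ωB97M-V/def2-TZVP//B3LYP-D3(BJ)/def2-SVP in the gas phase, in free energy (low modes after Grimme, 1 M), above the separated molecules. All these barriers start from the separated molecules. The two partners also form a complex, which offers a second zero for the count. That minimum gives a barrier of 22.0 kcal/mol at ωB97M-V/def2-TZVP//B3LYP-D3(BJ)/def2-SVP in the gas phase, in electronic energy, above the complex of the two partners. The same saddle point appears with a barrier of 23.5 kcal/mol at ωB97M-V/def2-TZVP//B3LYP-D3(BJ)/def2-SVP in the gas phase, in free energy (low modes after Grimme, 1 atm), above the complex of the two partners. Counted from the complex of the two partners the barrier in electronic energy at B3LYP-D3(BJ)/def2-SVP in the gas phase is 8.1 kcal/mol higher than counted from the separated molecules. The depth of the complex is no sharp number here: in a double-zeta basis close partners borrow each other's basis functions, and that lowers both the complex and the transition state by a few kcal/mol against the separated molecules. The step carries a -41.0 kcal/mol reaction energy at ωB97M-V/def2-TZVP//B3LYP-D3(BJ)/def2-SVP in the gas phase, in electronic energy, between the minima at the two ends of the path. The path also shows a -35.4 kcal/mol reaction energy at B3LYP-D3(BJ)/def2-SVP in the gas phase, in electronic energy, between the minima at the two ends of the path.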